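`Cl[C:3]1=[CH:2]C[CH:8]=[CH:4]1.C[CH:1]=[O:5]`

Two bonds have to form: C8-C1 and C2-O5. Nothing breaks outright. C1-O5 drops to a single bond. C8-C4 and C3-C2 drop to single bonds, and C4-C3 rises to a double bond. Six atoms are in play: C8, C1, O5, C2, C3 and C4.

I look at the partners. The ring partner is `Cl[C:3]1=[CH:2]C[CH:8]=[CH:4]1`, with chlorine on C3. The new bonds reach C2 and C8, the two ring carbons beside the methylene carbon. That methylene carbon ends up as a one-atom bridge. The other partner is an aldehyde: `C[CH:1]=[O:5]` in one reaction, `O=CC(F)(F)F` in the other.

The one change sits on the aldehyde. The group on C1 is methyl in one member and trifluoromethyl in the other. C1 is a reacting atom: it takes up the new bond to C8 and it holds O5. The group stands directly on it. O5 sits one atom beyond, and C2-O5 is the new bond at that end.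

I write down what is open. How high is the barrier with each group? Does the bond at the changed atom, C8-C1, get any further with one group than with the other? Does C2-O5, one atom further off, keep pace?

I need energies now. Unless something else is named, an energy here is an electronic energy at ωB97M-V/def2-TZVP on geometries from B3LYP-D3(BJ)/def2-SVP in the gas phase, and a barrier is counted from the separated molecules. In the calculation, from the methyl member to the trifluoromethyl member the barrier in electronic energy above the separated molecules at ωB97M-V/def2-TZVP//B3LYP-D3(BJ)/def2-SVP in the gas phase goes down by 10.3 kcal/mol, from 22.7 kcal/mol to 12.4 kcal/mol.

On to the transition states. In each member the reacting atoms form a ring of six atoms, and the shape is endo. I track each bond by its order. Bond orders are Wiberg bond orders in the IAO basis, at B3LYP-D3(BJ)/def2-SVP.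

I begin at the changed atom, with C8-C1, and with the mean of the two new bonds. The two members are about the same in the mean share of their change in bond order that the two forming bonds have made and the share of its change in bond order that C8-C1 has made, all at the transition state.

Now C2-O5, the new bond at O5. How far has it come in each member? The share of its change in bond order that C2-O5 has made at the transition state of the methyl member, 40%, is larger than that at the transition state of the trifluoromethyl member, 32%.

Inside the trifluoromethyl member, which of the two new bonds has come further? At the transition state of the trifluoromethyl member, C2-O5 is less advanced than C8-C1.

How evenly do the two bonds change? The synchronicity at the transition state of the methyl member, 0.86, is larger than that at the transition state of the trifluoromethyl member, 0.77.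

Where on the path does each transition state stand? The transition state is central in both members.

Where does the step end? Each member closes to its own product, `C[C@@H]1O[C@H]2C[C@@H]1C=C2Cl` for methyl and `FC(F)(F)[C@@H]1O[C@H]2C[C@@H]1C=C2Cl` for trifluoromethyl. By the computed energies, the reaction energy in electronic energy between the separate, relaxed molecules of the two sides at ωB97M-V/def2-TZVP//B3LYP-D3(BJ)/def2-SVP in the gas phase for the methyl member, -11.2 kcal/mol, is higher than that for the trifluoromethyl member, -19.7 kcal/mol.

One more pair of barriers remains, from the method that made the geometries. Here the barrier in electronic energy above the separated molecules at B3LYP-D3(BJ)/def2-SVP in the gas phase for the methyl member, 19.1 kcal/mol, is higher than that for the trifluoromethyl member, 8.1 kcal/mol.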